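Notes to self on the hydrogen shift in `[H]/[O+]=[C-:2]/[CH:1]=C\N`, going to `NC=C=CO`.

The forecaster thought of the reactant as a singlet carbene drawn with separated charges. It reasoned that C2 would carry a lone pair and an empty orbital. The forecaster pictured the hydroxy oxygen feeding that empty orbital from one side, and it pictured the amino nitrogen pushing density through C1 from the other side.

What the drawing itself says: H1 starts on C1 and ends on C2. C1-H1 breaks, C2-H1 forms, C2-C1 rises to a double bond, and the bond between C2 and the oxygen drops to a single bond. C1 ends up as the middle carbon of the cumulated pair of double bonds in the product. The reacting atoms C1, C2 and H1 form a ring of three atoms at the saddle point.

On the barrier, the forecaster argued that two things should make the shift costly. It reasoned that H1 sits on a vinylic carbon with a strong bond to hydrogen, so bending it over toward C2 should cost extra. It also reasoned that a carbene supported from both sides would have a weak pull on the migrating hydrogen, and that part of that support would have to be given up on the way. The forecaster thought that a product with cumulated double bonds would offer a limited pull. Against this, it expected the step to be downhill all the same, which should keep the barrier from becoming extreme.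

On geometry, the forecaster expected the hydrogen to sit roughly midway between the two carbons. It expected the two distances to be close to equal, so the transition state should be central.

Now the computed side, geometry to begin with. At the start the optimised structure has C1-H1 at 1.10 Å at the reactant end of the path. At the saddle point this bond appears as C1-H1 at 1.32 Å at the transition state. For this distance, the forecast of 1.32 Å for C1-H1 came out exactly right, which counts as a hit. The new bond shows up as C2-H1 at 1.33 Å, and it ends as C2-H1 at 1.10 Å at the product end of the path. The blind forecast of 1.34 Å for C2-H1 at the transition state came out 0.01 Å too long, which counts as a hit.

Next question: how far along are the bonds? A convention for my later reading: charges are IAO charges and bond orders are Wiberg bond orders in the IAO basis, at B3LYP-D3(BJ)/def2-SVP. The bond orders show C2-H1 with a bond order of 0.46 at the transition state and C1-H1 with a bond order of 0.44, beside C2-C1 with a bond order of 1.55. As a mean, on average the two forming and breaking bonds stand at 50% of their change in bond order. The analysis also yields a synchronicity of 0.94 at the transition state, and the path has a single stage. Where the saddle point lies on the path: the blind forecast that the transition state would be central holds: the transition state is central.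

H1 carries a charge of 0.11 e on H1 at the reactant end of the path and a charge of 0.22 e on H1 at the transition state.

Finally the energies. Convention: the level is M06-2X/def2-TZVP//B3LYP-D3(BJ)/def2-SVP in the gas phase and the energies are given in electronic energy, unless something else is named; a barrier is counted from the minimum at the reactant end of the path. The two ends are linked by a -11.7 kcal/mol reaction energy in electronic energy between the minima at the two ends of the path at M06-2X/def2-TZVP//B3LYP-D3(BJ)/def2-SVP in the gas phase. Getting over the top takes a barrier in electronic energy above the minimum at the reactant end of the path at M06-2X/def2-TZVP//B3LYP-D3(BJ)/def2-SVP in the gas phase that comes to 47.2 kcal/mol. On that height, the blind forecast of 38.0 kcal/mol for the barrier in electronic energy above the minimum at the reactant end of the path at M06-2X/def2-TZVP//B3LYP-D3(BJ)/def2-SVP in the gas phase came out 9.2 kcal/mol too low.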